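A: On seeing `O[C@@H]1[C@H](O)S[C@H]([C@H:1]([C@@H:7]1[O:9][C:5](=[O:4])C)O[C@@H]1O[C@@H](CO)[C@H](O)[C@@H]([C@@H]1O)O)CO>>[OH:4][C:5](=[O:9])C.[C@H]1([C@@H](O[C@H]([C@@H]([C@@H]1O)O)CO)O[C:1]1=[CH:7][C@@H]([C@H](O)S[C@H]1CO)O)O`, the forecaster reasoned that O4 should take H1 from C1 in a single cyclic step while O9-C7 should break. As drawn, the step is a loss of acetic acid from an acetate.

B: What did it make of C7?

A: The forecaster expected O9-C7 to stretch well before H1 moved. C7 should then gain carbocation character, and the acetate should gain anionic character.

B: Does the carbon skeleton help or hurt that?

A: Both. The forecaster thought the secondary ring carbon should help. It reasoned that the oxygen-bearing carbons beside C7 would destabilise the positive charge and cancel much of that help.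

B: And the hydrogen, and the ring?

A: The forecaster judged that the glycosyloxy group on C1 should slightly acidify H1. The ring would also have to twist to bring the acetate and H1 closer, at some cost in energy.

B: What did all that come to?

A: The forecaster concluded that O9-C7 should be substantially broken at the saddle point and that C1-H1 should be moderately stretched. It also guessed a value for the barrier.

B: Good. Now the calculation. What stands behind its numbers?

A: The energies and structures were obtained with OrbMol v2, a neural network potential. The potential was built to copy ωB97M-V with def2-TZVPD. The electronic energies were corrected by a small network trained on like steps at the potential's target DFT level. Here, the zero is the minimum on the reactant side, in gas-phase electronic energy.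

B: What does the step cost overall?

A: The two sides differ by an energy of reaction of -0.5 kcal/mol, from the first minimum to the last, the products staying together as one complex.

B: How high is the climb?

A: The calculation shows a barrier of 53.1 kcal/mol. The blind forecast of 50.0 kcal/mol for the barrier was 3.1 kcal/mol too low. The path was traced from a single initial conformer.

B: Take the carbon-oxygen bond that breaks. What are its distances?

A: The optimised reactant has an O9-C7 separation of 1.44 Å at the reactant end of the path, and the saddle point has an O9-C7 separation of 2.06 Å at the saddle point. The forecast of 2.15 Å for O9-C7 proved 0.09 Å too long.

B: What do the bonds around the acyl carbon C5 and the ring bond C7-C1 look like at the transition state?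

A: GFN2-xTB supplied the Wiberg bond orders. The transition state shows a bond order of 1.43 for C5-O4 in the transition state and a bond order of 1.44 for C5-O9. The ring bond comes in with a bond order of 1.33 for C7-C1.

B: And the two bonds to H1?

A: The new bond to O4 shows an O4-H1 distance of 1.35 Å at the saddle point, and the product has O4-H1 at 0.99 Å at the path's product end. On the carbon side, the reactant has C1-H1 at 1.10 Å at the reactant end, and the saddle point has a C1-H1 separation of 1.28 Å at the saddle point. The forecast of 1.32 Å for C1-H1 lay 0.04 Å too long. Electronic energies include no zero-point energy, while a hydrogen moves in this step. A hydrogen bond that is not drawn joins the former H1 to a hydroxyl oxygen at the end. The drawing leaves out a hydrogen bond from a hydroxyl hydrogen to O9, present at all three points.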